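We stand at the reactant end of the path, before any bond has started to change, with this on the board: `C[N+:7](=[CH2:8])[CH-:5]/[C:10](C)=[C:9](/C#N)[CH3:3]>>C[N:7]([CH3:8])/[CH:5]=[C:10](/C)[C:9](C#N)=[CH2:3]`. As drawn, from left to right, this step is a [1,6] shift of hydrogen from a methyl group, cis to the dipole on the far carbon of the vinyl group, to the methylene end of a vinyl azomethine ylide, giving an N-methyl-1-aminodiene.

Let us read the left side atom by atom. N7 carries a methyl group and the formal positive charge, and it is doubly bonded to C8, the methylene end. N7 is also singly bonded to C5, a carbon with one hydrogen and the formal negative charge. C5 is joined to C10, which bears a methyl group and is doubly bonded to C9. C9 bears the cyano group and the methyl carbon C3, and H3 is one of the three hydrogens on C3. The chain from C3 to C8 runs through C9, C10, C5 and N7, six heavy atoms in all.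

Now the right side. The former H3 stands on C8, which is now a methyl group on N7, and the formal charges on N7 and C5 are gone. The cyano group stays on C9, and the methyl group stays on C10. Reading across, the H3-C8 bond forms and the H3-C3 bond breaks. C3-C9 rises to a double bond, C9-C10 drops to a single bond, C10-C5 rises to a double bond, and N7-C8 drops to a single bond.

We fix our terms at the board: the level is B3LYP-D3(BJ)/def2-SVP in the gas phase, the energies are given in electronic energy and a barrier is counted from the minimum at the reactant end of the path, unless something else is named. For the bonds, the charges are IAO charges and the bond orders are of Wiberg's kind, in the IAO basis.

Where does H3 stand between C3 and C8 at a point on the way up? In the calculation, once 26% of the stretch of the path in which the bonds change lies behind, the electronic energy at B3LYP-D3(BJ)/def2-SVP in the gas phase has come to 3.1 kcal/mol above the minimum at the reactant end of the path; H3-C8 measures 1.70 Å (bond order 0.18), H3-C3 measures 1.16 Å (0.76).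

Where on the path does the transition state lie? The calculation finds that 44% of the stretch of the path in which the bonds change lies before the transition state.

And how high does it stand? The calculation gives a 4.8 kcal/mol barrier above the minimum at the reactant end of the path, in electronic energy at B3LYP-D3(BJ)/def2-SVP in the gas phase. Right beside it stands a 7.6 kcal/mol barrier above the minimum at the reactant end of the path, in electronic energy at ωB97M-V/def2-TZVP//B3LYP-D3(BJ)/def2-SVP in the gas phase.

Is this transition state early or late? Early or late is judged here by the bond orders: on average the two forming and breaking bonds have come 39% of their way at the transition state (early under 40%, late over 60%), which makes it early; the place on the way, in per cent of the stretch, is a second measure. Along the path the bonds change in one stage.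

Beyond the transition state we return to H3-C8 and H3-C3, the two bonds at the hydrogen. We read that once 74% of the stretch of the path in which the bonds change lies behind, the electronic energy at B3LYP-D3(BJ)/def2-SVP in the gas phase has come to 5.8 kcal/mol below the minimum at the reactant end of the path; H3-C8 measures 1.13 Å (bond order 0.81), H3-C3 measures 1.72 Å (0.13). The path goes on beyond the point at 74% of that stretch: the energy there is still 9.8 kcal/mol above the minimum at the product end of the path. For the whole step we have a reaction energy that comes to -15.6 kcal/mol between the minima at the two ends of the path, in electronic energy at B3LYP-D3(BJ)/def2-SVP in the gas phase.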